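Question: what does "the barrier" of the cycloaddition of `[CH2:8]=[CH:7][C:1](=[CH2:5])CC` with `[CH2:2]=[C:4](Cl)C=O` to `CCC1=CC[C@@](Cl)(C=O)CC1` come to, and how does the number depend on the kind of energy and on the starting point of the count?

Start with the structures as drawn. In the diene, C1 carries an ethyl group and is joined to C5 and C7, while C5 and C8 are methylene ends. In the other partner, C4 carries a chlorine atom and an aldehyde group, and C2 is a methylene end. C8-C4 forms and C5-C2 forms, so a six-membered ring closes. C7-C1 rises to a double bond. C8-C7, C1-C5 and C4-C2 each drop to a single bond. The transition state is exo, with the aldehyde's carbonyl group s-cis to the C4-C2 double bond and with a ring of six reacting atoms.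

The forecaster reasoned that chlorine and aldehyde on C4 lower the empty orbital of this partner, so that the barrier should lie below that of an unactivated alkene. It reasoned that the exo shape should cost only slightly. For the reaction energy, the forecaster reasoned that two pi bonds are traded for two sigma bonds, and it expected the quaternary carbon and the lost conjugation of the carbonyl group to trim the release.

Now the convention: energies are given in electronic energy at ωB97M-V/def2-TZVP//B3LYP-D3(BJ)/def2-SVP in the gas phase, unless something else is named, and a barrier is counted from the separated molecules. For the saddle point the calculation finds a barrier in electronic energy above the separated molecules at ωB97M-V/def2-TZVP//B3LYP-D3(BJ)/def2-SVP in the gas phase that comes to 15.6 kcal/mol. On this number, the blind forecast of 17.5 kcal/mol for the barrier in electronic energy above the separated molecules at ωB97M-V/def2-TZVP//B3LYP-D3(BJ)/def2-SVP in the gas phase lies 1.9 kcal/mol over the calculated value and counts as a hit. The two sides of the reaction are linked by a reaction energy in electronic energy between the separate, relaxed molecules of the two sides at ωB97M-V/def2-TZVP//B3LYP-D3(BJ)/def2-SVP in the gas phase that comes to -49.5 kcal/mol. The blind forecast of -37.0 kcal/mol for the reaction energy in electronic energy between the separate, relaxed molecules of the two sides at ωB97M-V/def2-TZVP//B3LYP-D3(BJ)/def2-SVP in the gas phase lies 12.5 kcal/mol over the calculated value.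

Next, the kind of energy. With vibrations included, going from electronic energy to electronic energy with zero-point energy at B3LYP-D3(BJ)/def2-SVP in the gas phase raises the barrier, counted from the separated molecules, by 1.7 kcal/mol. One kind further, going from electronic energy to enthalpy at B3LYP-D3(BJ)/def2-SVP in the gas phase raises the barrier, counted from the separated molecules, by 1.1 kcal/mol. The harmonic free energy yields a barrier in free energy (harmonic, 1 atm) above the separated molecules at ωB97M-V/def2-TZVP//B3LYP-D3(BJ)/def2-SVP in the gas phase that comes to 30.2 kcal/mol. In the treatment of low modes after Grimme, the entropy of each vibration lies between that of a harmonic oscillator and that of a free rotor, closer to the rotor the softer the vibration, while zero-point energy and enthalpy stay harmonic. This treatment leads to a barrier in free energy (low modes after Grimme, 1 atm) above the separated molecules at ωB97M-V/def2-TZVP//B3LYP-D3(BJ)/def2-SVP in the gas phase that comes to 30.9 kcal/mol. Changing the standard state leaves a barrier in free energy (low modes after Grimme, 1 M) above the separated molecules at ωB97M-V/def2-TZVP//B3LYP-D3(BJ)/def2-SVP in the gas phase that comes to 29.0 kcal/mol.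

Finally, the starting point of the count. The two partners form a complex, and from there the same saddle point has a barrier in electronic energy above the complex of the two partners at ωB97M-V/def2-TZVP//B3LYP-D3(BJ)/def2-SVP in the gas phase that comes to 18.2 kcal/mol.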